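What could the forecaster see, and what not? It saw the drawn reactant `N[C:6](=O)[C:3](N)(N)[CH:9]=[C:4]=O` and the drawn product `N[C:6](=O)[C:4](=O)[CH:9]=[C:3](N)N`, the list of bonds that change, and what was asked. It saw no number of the calculation.

What do the drawings say? In the reactant the amide carbon C6 is bonded to C3, a carbon that also bears two amino groups and the carbon C9. C9 is drawn with a double bond to C4, and C4 carries a double bond to oxygen. In the product C6 is bonded to C4. The bond C6-C3 breaks. The bond C6-C4 forms. The drawn double bond stands between C9 and C4 in the reactant and between C9 and C3 in the product. The reacting atoms C6, C3, C9 and C4 make up a ring of four atoms at the transition state.

How did the forecaster reason toward the look of the transition state? The forecaster pictured a bridged arrangement in which the amide carbon would be partly bonded to both ends of the three-carbon unit. It reasoned that positive character growing on the carbon left behind would be spread over the two amino nitrogens, so that the breaking bond could stretch at small cost. The forecaster thought that the ketene carbon would accept a carbon partner readily, so that the new bond could begin at a long distance. It expected the breaking bond to be stretched beyond a normal single bond and expected the forming bond to be longer than that. The forecaster judged such a geometry to be roughly balanced and guessed a central transition state.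

How did it reason toward the barrier? The forecaster expected the product to be strongly stabilised by its push-pull arrangement and expected the step to release energy. It argued that a stabilised leaving end, a receptive accepting end and this pull would keep the barrier moderate. The forecaster thought that the bridged geometry would nonetheless cost the amide carbon something.

What does the saddle point look like in the calculation? Its geometry shows 2.31 Å for C6-C3 and 2.46 Å for C6-C4 at the transition state.

How far has each bond changed there? A word on the measures comes before the answer: the charges are IAO charges and the bond orders are of Wiberg's kind, in the IAO basis, at B3LYP-D3(BJ)/def2-SVP on the data set's geometries. The calculation gives a C6-C3 bond order of 0.27 at the transition state and a C6-C4 bond order of 0.20. On the share of each: C6-C3 has made 70% of its change in bond order, and C6-C4 has made 22% of its change in bond order. On the pair: the two forming and breaking bonds have made 46% of their change in bond order on average. For the two bonds of the carbon chain the calculation gives a C4-C9 bond order of 1.62 and a C3-C9 bond order of 1.02.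

How high is the barrier? On the convention: energies are given in electronic energy at B3LYP-D3/TZVP in the gas phase, unless something else is named, and a barrier is counted from the reactant as the data set optimised it on its own. The saddle point and the energies, at B3LYP-D3/TZVP, come from the RGD1 data set, which assigned the saddle point to this reaction with a trained classifier and reports no path followed from it at a DFT level; ours, on the data set's geometries, are the bond orders and charges, at B3LYP-D3(BJ)/def2-SVP. The data set lists this step in the opposite direction: the side told here as the reactant is the one that it lists as the product, and the barrier told here is counted from the data set's own energies of the saddle point and of that side. The calculation gives a barrier of 40.2 kcal/mol in electronic energy at B3LYP-D3/TZVP in the gas phase (above the reactant as the data set optimised it on its own).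

Where does the product stand? The calculation gives a reaction energy of -29.1 kcal/mol in electronic energy at B3LYP-D3/TZVP in the gas phase (between the molecules of the two sides, each as the data set optimised it on its own). For the way back it gives a reverse barrier of 69.3 kcal/mol in electronic energy at B3LYP-D3/TZVP in the gas phase (above the product as the data set optimised it on its own).

What became of the forecast, item by item? On the breaking bond: the blind forecast of 2.05 Å for C6-C3 at the transition state came out 0.26 Å too short. On the forming bond: the forecast of 2.20 Å for C6-C4 came out 0.26 Å too short. On the place of the transition state: the blind forecast that the transition state would be central holds: the transition state is central. On the height: the blind forecast of 30.0 kcal/mol for the barrier in electronic energy at B3LYP-D3/TZVP in the gas phase (above the reactant as the data set optimised it on its own) came out 10.2 kcal/mol too low.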